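You have a trifluoromethoxy group on a methylene carbon at one end of this chain and a vinyl group at the other: `C=C/[CH:6]=[CH:2]\[CH:5]=[CH:3]/[CH2:1]OC(F)(F)F>>C=C[CH2:6]/[CH:2]=[CH:5]\[CH:3]=[CH:1]\OC(F)(F)F`. As drawn, from left to right, this step is a [1,5]-sigmatropic hydrogen shift.

What is the reactant? It is an open chain with three conjugated double bonds and no ring. Read from the left, you meet the vinyl group, then C6, which carries that group and one hydrogen. C6 is double-bonded to C2, C2 is singly bonded to C5, C5 is double-bonded to C3, and C3 is singly bonded to C1. Both of these inner double bonds are drawn cis. C1 ends the chain: it bears two hydrogens, one of them named H1, and the oxygen of the trifluoromethoxy group.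

Which bonds change? H1-C1 breaks and H1-C6 forms. C1-C3 rises to a double bond, and C5-C2 rises to a double bond. C3-C5 drops to a single bond, and C2-C6 drops to a single bond. The carbon skeleton stays intact.

What sits at the reacting atoms? On C1, the carbon that gives up H1, you find the oxygen and a second hydrogen. On C6, the carbon that takes up H1, you find the vinyl group and its own hydrogen. C2, C3 and C5 each carry one hydrogen.

And what is new in the product? It has a new diene, with C2-C5 and C1-C3 as its double bonds, and C6 is now a methylene carbon between that diene and the vinyl group. C1 now bears one hydrogen and the oxygen, which is drawn trans to C5 across C1-C3.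

Electronic energies in the gas phase, barriers from the reactant at its lowest located minimum; both levels on geometries from B3LYP-D3(BJ)/def2-SVP. 39.1 kcal/mol at B3LYP/def2-SVP, 36.7 kcal/mol at B3LYP-D3(BJ)/def2-SVP: this step's barrier moves by -2.4 kcal/mol between the two. The 502 steps of its class computed alike show -1.2 kcal/mol in the median for that change, eight of ten between -2.9 kcal/mol and +0.6 kcal/mol: this step lies inside that span. In eight of ten or more of these steps the class's median, added to the barrier at B3LYP/def2-SVP, gave the barrier at B3LYP-D3(BJ)/def2-SVP to within 1.8 kcal/mol: on a next step of the class computed alike allow for that much. For this step too the sum came within the allowance: 37.9 kcal/mol, 1.2 kcal/mol from its barrier at B3LYP-D3(BJ)/def2-SVP.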